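What happens to the barrier of this ring closure when the pentafluorophenyl group beside the alkyne is swapped for a 4-acetylphenyl group?

Let us begin with the drawing. One member is `[CH:7]#[N+:4][NH-:1].Fc1c(F)c(F)c(C[C:5]#[CH:3])c(F)c1F>>Fc1c(F)c(F)c(C[c:5]2[cH:7][n:4][nH:1][cH:3]2)c(F)c1F`. The other member brings the alkyne `[CH:3]#[C:5]Cc1ccc(C(C)=O)cc1` to the same partner, `[CH:7]#[N+:4][NH-:1]`. In each reaction C7-C5 and N1-C3 form, and a five-membered ring closes. The aryl group is the one change. It sits on a methylene carbon, and that carbon is attached to C5. The aryl group therefore stands one atom away from a reacting atom and takes part in no bond change itself.

Now for what the structures led a forecaster to think. The forecaster reasoned that the methylene would insulate the ring from the triple bond. It expected the effect of the ring to reach the alkyne only inductively and through space. The forecaster judged that the pentafluorophenyl ring would be the stronger sigma-withdrawing group across that saturated carbon. It thought that the withdrawal by the 4-acetylphenyl ring would mostly stop at the methylene. A slightly more electron-poor alkyne should then be a marginally better partner for a nucleophilic dipole. The forecaster also reasoned that the N-H of the dipole could bind to the acetyl oxygen in the complex. That contact would be weakened in the cyclic transition state, and that loss would effectively raise the barrier of the acetyl member. The forecaster concluded that the pentafluorophenyl member would have the lower barrier, and it guessed a size for the gap.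

The setting, unless another is named: electronic energy, ωB97M-V/def2-TZVP//B3LYP-D3(BJ)/def2-SVP, the gas phase, with a barrier measured from the complex of the two partners. The blind forecast that the pentafluorophenyl member would have the lower barrier holds: the barrier in electronic energy above the complex of the two partners at ωB97M-V/def2-TZVP//B3LYP-D3(BJ)/def2-SVP in the gas phase for the pentafluorophenyl member, 12.1 kcal/mol, is lower than that for the 4-acetylphenyl member, 15.1 kcal/mol. On the size of the gap, the blind forecast of 1.3 kcal/mol for the gap by which the pentafluorophenyl member would lie below the other, both barriers taken in electronic energy above the complex of the two partners at ωB97M-V/def2-TZVP//B3LYP-D3(BJ)/def2-SVP in the gas phase, came out 1.7 kcal/mol too small, which counts as a hit. In the calculation, the barrier in electronic energy above the complex of the two partners at ωB97M-V/def2-TZVP//B3LYP-D3(BJ)/def2-SVP in the gas phase of the 4-acetylphenyl member lies 3.0 kcal/mol above that of the pentafluorophenyl member.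

Now look at each member's transition state. Bond orders are Wiberg bond orders in the IAO basis, at B3LYP-D3(BJ)/def2-SVP. C7-C5 is the bond that forms at C5, the carbon carrying the methylene. N1-C3 forms at the terminal carbon of the alkyne. Take the members one at a time: at the transition state of the pentafluorophenyl member, C7-C5 and N1-C3 are about equally far along. Likewise, C7-C5 and N1-C3 are about equally far along at the transition state of the 4-acetylphenyl member. As for the position on the path, the transition state is early in both members. Turning to the bond changes at that point, the two members are about the same in the mean share of their change in bond order that the two forming bonds have made, the share of its change in bond order that C7-C5 has made, the share of its change in bond order that N1-C3 has made and the synchronicity, all at the transition state.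

Each path ends at the closed ring, and the reaction energy in electronic energy between the minima at the two ends of the path at ωB97M-V/def2-TZVP//B3LYP-D3(BJ)/def2-SVP in the gas phase for the 4-acetylphenyl member, -104.4 kcal/mol, is higher than that for the pentafluorophenyl member, -109.1 kcal/mol.

Finally, the pentafluorophenyl member shows a 10.7 kcal/mol barrier in electronic energy above the complex of the two partners at B3LYP-D3(BJ)/def2-SVP in the gas phase for the pentafluorophenyl member, and the 4-acetylphenyl member shows a 14.0 kcal/mol barrier in electronic energy above the complex of the two partners at B3LYP-D3(BJ)/def2-SVP in the gas phase for the 4-acetylphenyl member.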